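What happens to the bonds when this sulfine meets this alkyne, and how high is the barrier?

Start with the drawing: `C/[C:3](C(=O)C(F)(F)F)=[S+:6]\[O-:8].C[C:1]#[C:4]C=O>>C[C@@:3]1(C(=O)C(F)(F)F)[S:6][O:8][C:4](C=O)=[C:1]1C`. On the sulfine side, C3 carries a methyl group and a trifluoroacetyl group, and a double bond joins C3 to S6. S6 in turn carries O8, with a formal positive charge on S6 and a formal negative charge on O8. On the alkyne side, a triple bond joins C1 to C4. C1 carries a methyl group, and C4 carries a formyl group.

The step drawn here, read from left to right, is a 1,3-dipolar cycloaddition of a sulfine (a thiocarbonyl oxide) to an alkyne. This sulfine has two forms, and this step starts from the one with the larger group on carbon across from the oxygen; its barrier and reaction energy count from that form alone.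

The three atoms C3, S6 and O8 form a chain. The two ends of that chain meet the alkyne carbons, C3 with C1 and O8 with C4. Now read across to the right-hand side. Two bonds form, C3-C1 and O8-C4. The product holds a ring of five atoms. That ring runs from C3 through S6, O8, C4 and C1 back to C3. In it, C3-S6 drops to a single bond and C1-C4 drops to a double bond. The formal charges on S6 and O8 are gone. C3 keeps its methyl and trifluoroacetyl groups, C4 keeps its formyl group, and C1 keeps its methyl group.

Two conventions come in with the numbers. For the energies below, unless something else is named, barriers are counted from the complex of the two partners and given in electronic energy, in the gas phase, at B3LYP-D3(BJ)/def2-SVP. For the bonds, bond orders are Wiberg bond orders in the IAO basis.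

Now follow the path from the reactant end. The path has a single stage. Where does the transition state lie? The transition state is reached at 39% of the stretch of the path in which the bonds change. How far have the two forming bonds come there? The two forming bonds have made 33% of their change in bond order at the transition state, on average: by that measure (under 40% early, over 60% late) it is early; where it lies on the way, in per cent of the stretch, is another measure. How high is that point? The calculation gives a barrier that comes to 23.3 kcal/mol above the complex of the two partners, in electronic energy at B3LYP-D3(BJ)/def2-SVP in the gas phase. Beside it stands a barrier that comes to 30.1 kcal/mol above the complex of the two partners, in electronic energy at ωB97M-V/def2-TZVP//B3LYP-D3(BJ)/def2-SVP in the gas phase.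

Past that point, look at C3 and C1, and at O8 and C4. The point at 52% of the stretch of the path in which the bonds change has an electronic energy at B3LYP-D3(BJ)/def2-SVP in the gas phase of 20.4 kcal/mol above the complex of the two partners, with 1.98 Å for C3-C1 (bond order 0.58), 2.03 Å for O8-C4 (0.46). Keep C3-C1 and O8-C4 in view. The point at 97% of that stretch has an energy of -23.4 kcal/mol, with 1.58 Å for C3-C1 (bond order 0.93), 1.45 Å for O8-C4 (0.97).

At 97% of that stretch the path is not yet at its end: the energy there lies 27.2 kcal/mol above the minimum at the product end of the path. The step closes with a reaction energy of -50.6 kcal/mol between the minima at the two ends of the path, in electronic energy at B3LYP-D3(BJ)/def2-SVP in the gas phase. The def2-SVP basis is too small for the bonds of oxidised sulfur. This step's reaction energy is better taken from ωB97M-V/def2-TZVP, which on the same geometries gives -44.4 kcal/mol.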